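`CO/[CH:9]=[CH:7]/[CH2:5][B:3](OC)OC.[CH2:6]=[O:4]`

Two methoxy groups sit on the boron atom B3 of `CO/[CH:9]=[CH:7]/[CH2:5][B:3](OC)OC`, and the methylene carbon C5 links that boron to C7, which is double-bonded to C9; C9 carries a third methoxy group and one hydrogen. The partner `[CH2:6]=[O:4]` is formaldehyde: its carbon C6 bears two hydrogens and is double-bonded to O4, which bears no other group. The reaction as drawn is `CO/[CH:9]=[CH:7]/[CH2:5][B:3](OC)OC.[CH2:6]=[O:4]>>CO[C@@H:9]([CH:7]=[CH2:5])[CH2:6][O:4][B:3](OC)OC`. As drawn, from left to right, this step is an allylboration of an aldehyde. In the reactant, B3 has three bonds, two to methoxy oxygens and one to C5. Two new bonds form in the step, C9-C6 and B3-O4, and one bond breaks, C5-B3. The carbon of formaldehyde attaches at C9, the chain atom separated from C5 by C7. Within the chain, C7-C5 rises to a double bond and C9-C7 drops to a single bond. In the formaldehyde unit, O4-C6 drops to a single bond. The three methoxy groups take no part in these bond changes and stay on the atoms that carry them. At the saddle point, the reacting atoms B3, O4, C6, C9, C7 and C5 form a ring of six atoms, and its shape is a boat. In the product `CO[C@@H:9]([CH:7]=[CH2:5])[CH2:6][O:4][B:3](OC)OC`, C9 is a stereocentre bearing hydrogen, its methoxy group, the vinyl group made up of C7 and C5, and the methylene carbon C6. O4 links C6 to B3, which now bears three oxygen atoms and no carbon. Gas phase, electronic energies, barriers from the separated molecules; the geometries come from B3LYP-D3(BJ)/def2-SVP. 8.7 kcal/mol at M06-2X/def2-TZVP, 11.7 kcal/mol at ωB97M-V/def2-TZVP: this step's barrier moves by +3.0 kcal/mol between the two. That move has a median of +2.2 kcal/mol in its class (70 steps computed alike) and runs from +1.6 kcal/mol to +2.9 kcal/mol in eight of ten: this step lies over the upper end of that span. A next step of this class computed alike: its barrier at M06-2X/def2-TZVP plus the class's median, give or take 0.7 kcal/mol, is what to expect at ωB97M-V/def2-TZVP: it held in eight of ten or more of these steps. For this step the sum did not come within the allowance: 10.9 kcal/mol, 0.8 kcal/mol from its barrier at ωB97M-V/def2-TZVP; without the median added the miss is 3.0 kcal/mol; this step is itself among the 70 steps counted.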